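I read the groups on the reacting atoms off the drawing: `CCC(=O)[N-:9][N+:3](C)=[CH2:2].FC(F)[C:1]#[CH:7]>>CCC(=O)[N:9]1[N:3](C)[CH2:2][CH:7]=[C:1]1C(F)F`. N9 carries a formal negative charge and an acyl group. N3 carries a formal positive charge and a methyl group. C2 is a methylene end, double-bonded to N3. On the other molecule, C7 is the terminal alkyne carbon with its one hydrogen, and C1 bears the difluoromethyl group.

Now the bonds. C2-C7 forms and N9-C1 forms. C2-N3 drops to a single bond. C7-C1 is triple in the alkyne and double in the product. The product has a five-membered ring. As drawn, from left to right, this step is a 1,3-dipolar cycloaddition of an azomethine imine to an alkyne.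

From the structures one would expect the unsubstituted methylene end to keep the barrier down. The forecaster reasoned that the acyl group on N9 would make the dipole less nucleophilic and raise the barrier a little. It expected the cost of distortion to come mainly from bending the alkyne and pyramidalizing C2. The forecaster argued that two new sigma bonds should outweigh the pi bond lost from the alkyne and the pi character lost from the dipole. It reasoned that the product would keep a double bond conjugated with the N9 lone pair.

How high is the climb? I fix the convention before I quote anything. Energies are given in electronic energy at ωB97M-V/def2-TZVP//B3LYP-D3(BJ)/def2-SVP in the gas phase and a barrier is counted from the separated molecules, unless something else is named. The calculation gives a barrier of 9.7 kcal/mol at ωB97M-V/def2-TZVP//B3LYP-D3(BJ)/def2-SVP in the gas phase, in electronic energy, above the separated molecules. The blind forecast of 15.0 kcal/mol for the barrier in electronic energy above the separated molecules at ωB97M-V/def2-TZVP//B3LYP-D3(BJ)/def2-SVP in the gas phase came out 5.3 kcal/mol too high.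

Next I hold the structures fixed and change the method. Keeping the structures of the saddle point and of the minima on both sides as B3LYP-D3(BJ)/def2-SVP gave them, the barrier in electronic energy above the separated molecules in the gas phase is 3.8 kcal/mol at B3LYP-D3(BJ)/def2-SVP, 3.3 kcal/mol at B3LYP-D3(BJ)/6-31G(d), 6.9 kcal/mol at PBE0-D3(BJ)/def2-TZVP, 10.9 kcal/mol at ωB97X-D/def2-TZVP and 9.7 kcal/mol at ωB97M-V/def2-TZVP. I take the shifts one at a time. Going from B3LYP-D3(BJ)/def2-SVP to B3LYP-D3(BJ)/6-31G(d)//B3LYP-D3(BJ)/def2-SVP, in electronic energy in the gas phase, moves the barrier, counted from the separated molecules, by 0.5 kcal/mol: the two values count as about the same. Next, going from B3LYP-D3(BJ)/def2-SVP to PBE0-D3(BJ)/def2-TZVP//B3LYP-D3(BJ)/def2-SVP, in electronic energy in the gas phase, raises the barrier, counted from the separated molecules, by 3.1 kcal/mol. Then, going from B3LYP-D3(BJ)/def2-SVP to ωB97X-D/def2-TZVP//B3LYP-D3(BJ)/def2-SVP, in electronic energy in the gas phase, raises the barrier, counted from the separated molecules, by 7.1 kcal/mol.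

Solvent comes last. At B3LYP-D3(BJ)/def2-SVP, in electronic energy, a conductor-like polarizable continuum model of toluene in place of the gas phase raises the barrier, counted from the separated molecules, by 1.3 kcal/mol. Then, at B3LYP-D3(BJ)/def2-SVP, in electronic energy, the SMD (solvation model based on density) continuum model of toluene in place of the gas phase moves the barrier, counted from the separated molecules, by 0.6 kcal/mol: the two values count as about the same. Next, at B3LYP-D3(BJ)/def2-SVP, in electronic energy, a conductor-like polarizable continuum model of acetonitrile in place of the gas phase raises the barrier, counted from the separated molecules, by 2.3 kcal/mol. Then, at B3LYP-D3(BJ)/def2-SVP, in electronic energy, the SMD (solvation model based on density) continuum model of acetonitrile in place of the gas phase raises the barrier, counted from the separated molecules, by 1.4 kcal/mol.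

Where does the step lead? The path ends with a -59.4 kcal/mol reaction energy at ωB97M-V/def2-TZVP//B3LYP-D3(BJ)/def2-SVP in the gas phase, in electronic energy, between the minima at the two ends of the path. The geometry's own method gives a -59.0 kcal/mol reaction energy at B3LYP-D3(BJ)/def2-SVP in the gas phase, in electronic energy, between the minima at the two ends of the path. The step also has a -68.3 kcal/mol reaction energy at ωB97M-V/def2-TZVP//B3LYP-D3(BJ)/def2-SVP in the gas phase, in electronic energy, between the separate, relaxed molecules of the two sides. The blind forecast of -50.0 kcal/mol for the reaction energy in electronic energy between the separate, relaxed molecules of the two sides at ωB97M-V/def2-TZVP//B3LYP-D3(BJ)/def2-SVP in the gas phase came out 18.3 kcal/mol too high.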